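What the forecaster could see was the pair of drawn reactants, the drawn product and the list of bonds that change; what it could not see was any computed length, bond order, charge or energy. The reactants are `C[NH:8][C:7]#N` and `C/[CH:1]=[C:2](\C)N`, and the product is the single molecule `C[CH:1]([C:7]#N)[C:2](C)(N)[NH:8]C`. In the reactants N8 bears a methyl group and is bonded to the cyano carbon C7, while C1 and C2 share a double bond and C2 carries an amino group and a methyl group. In the product C7 is bonded to C1 and N8 to C2. Between the two drawings C7-C1 forms, N8-C2 forms and N8-C7 breaks, and C2-C1 drops to a single bond. At the transition state the reacting atoms form a ring of four atoms.

The forecaster reasoned that the two reactants were matched in polarity, with C1 as the nucleophilic carbon and C7 as the electrophilic one. It reasoned that the amino group on C2 could stabilise positive charge there, so that C2 would accept N8. The forecaster argued that a four-centre addition of a single bond to a double bond should remain unfavourable, and that charge separation would get no help from surroundings. The barrier was therefore expected to be high, though it should stand below that of an alkene without such polarity. For the geometry, the forecaster pictured an attack on the cyano carbon, so N8-C7 should be clearly stretched from its reactant length. N8-C2 was expected to be long still, because the forecaster thought this bond would close by collapse of an arrangement like an ion pair. With one bond advanced and two others less so, the forecaster judged that the overall position would be central.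

The RGD1 data set reports no path followed from this saddle point at a DFT level; it assigned the saddle point to this reaction with a trained classifier. The saddle point and the energies are the set's: electronic energies at B3LYP-D3/TZVP in the gas phase, each side as the set optimised it, each molecule on its own. Ours, at B3LYP-D3(BJ)/def2-SVP on the set's geometries, are the bond orders (Wiberg, IAO basis) and the IAO charges.

The geometry of the four-membered ring comes before the energies. The breaking bond appears in the optimised structure as N8-C7 measuring 1.55 Å at the transition state. For that distance, the forecast of 1.60 Å for N8-C7 was 0.05 Å too long, which counts as a hit. The nitrogen's new contact is N8-C2 measuring 2.13 Å. The forecast of 2.45 Å for N8-C2 was 0.32 Å too long. The third side of the ring is C7-C1 measuring 1.59 Å.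

The bond orders describe the same picture in another currency. On the carbon-carbon bond and the breaking bond: C7-C1 has made 77% of its change in bond order, and N8-C7 has made 36% of its change in bond order. For the nitrogen's new bond, N8-C2 has made 36% of its change in bond order. The former double bond of the alkene shows up as C2-C1 with a bond order of 1.04. Over the whole set, on average the three forming and breaking bonds stand at 50% of their change in bond order. As to where the saddle point stands between the two sides, the blind forecast that the transition state would be central holds: the transition state is central.

The energies remain. The data set has a -20.0 kcal/mol reaction energy for this addition. The back reaction meets a reverse barrier of 59.1 kcal/mol above the product. In the forward direction the saddle point stands at a barrier of 39.1 kcal/mol above the separate reactants. On this last item, the blind forecast of 46.0 kcal/mol for the barrier was 6.9 kcal/mol too high.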